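A: Start with what is drawn. The methyl member is `C[C:9](=[O:6])/[C:4](C)=[C:1](\C)N` and the hydrogen member is `C/[C:4]([CH:9]=[O:6])=[C:1](/C)N`. In each, a chain of four atoms runs O6, C9, C4, C1. C1 carries an amino group and a methyl group, C4 carries a methyl group, and O6 is the carbonyl oxygen on C9.

B: And the one change?

A: The group on C9. C9 takes on no new partner in the step. It stands next to O6, and O6 is the atom that gets the new bond.

B: Which bonds must change?

A: C1-O6 forms, and a ring of four atoms closes, giving `C[C:9]1=[C:4](C)[C:1](C)(N)[O:6]1` or `C[C:4]1=[CH:9][O:6][C:1]1(C)N`. C4-C1 drops to a single bond. C9-C4 rises to a double bond. C9-O6 drops to a single bond.

B: What would one expect from the structures alone?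

A: The forecaster reasoned that a methyl group on the carbonyl carbon should stabilize the starting molecule. It reasoned that this stabilization would have to be given up as the ring closes. The forecaster also expected the two neighbouring methyl groups to press on each other in the forming ring. The forecaster judged that the added substitution on the ring double bond would give back too small an amount to matter. The gap was expected to stay limited in size, because the forecaster thought of the group as standing off the two bonding ends.

B: Before any energy, the convention.

A: For everything that comes next, the level is ωB97M-V/def2-TZVP//B3LYP-D3(BJ)/def2-SVP in the gas phase and the energies are given in electronic energy, unless something else is named; a barrier is counted from the minimum at the reactant end of the path. The calculation gives the effect of the change directly: the barrier in electronic energy above the minimum at the reactant end of the path at ωB97M-V/def2-TZVP//B3LYP-D3(BJ)/def2-SVP in the gas phase of the methyl member lies 2.0 kcal/mol below that of the hydrogen member.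

B: On which member climbs to what height?

A: The blind forecast that the hydrogen member would have the lower barrier does not hold: the barrier in electronic energy above the minimum at the reactant end of the path at ωB97M-V/def2-TZVP//B3LYP-D3(BJ)/def2-SVP in the gas phase for the methyl member, 33.2 kcal/mol, is lower than that for the hydrogen member, 35.2 kcal/mol.

B: And on the size of the gap?

A: The blind forecast of 2.5 kcal/mol for the gap by which the hydrogen member would lie below the other, both barriers taken in electronic energy above the minimum at the reactant end of the path at ωB97M-V/def2-TZVP//B3LYP-D3(BJ)/def2-SVP in the gas phase, came out 4.5 kcal/mol too large.

B: Now the transition states. What does the new bond look like in each?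

A: A word on the scale: bond orders are Wiberg bond orders in the IAO basis, at B3LYP-D3(BJ)/def2-SVP. According to the calculation, the two members are about the same in the C1-O6 distance and the share of its change in bond order that C1-O6 has made, all at the transition state.

B: Where on the path do they sit?

A: The calculation finds that the transition state is early in both members.

B: Where does the step end in each case?

A: By the calculation, the reaction energy in electronic energy between the minima at the two ends of the path at ωB97M-V/def2-TZVP//B3LYP-D3(BJ)/def2-SVP in the gas phase for the methyl member, 21.2 kcal/mol, is lower than that for the hydrogen member, 23.9 kcal/mol.

B: What do the barriers look like on the geometry's own footing?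

A: There the calculation gives a 34.1 kcal/mol barrier in electronic energy above the minimum at the reactant end of the path at B3LYP-D3(BJ)/def2-SVP in the gas phase for the methyl member. Beside it stands a 37.5 kcal/mol barrier in electronic energy above the minimum at the reactant end of the path at B3LYP-D3(BJ)/def2-SVP in the gas phase for the hydrogen member.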